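The pentafluorophenyl member: `O=[c:4]1[o:6][n:5][c:8](-[c:9]2c(F)c(F)c(F)c(F)c2F)[o:2]1>>O=[C:4]=[O:6].Fc1c(F)c(F)[c:9]([N:5]=[C:8]=[O:2])c(F)c1F`. The 4-methoxyphenyl member: `COc1cc[c:9](-[c:8]2[n:5][o:6][c:4](=O)[o:2]2)cc1>>COc1cc[c:9]([N:5]=[C:8]=[O:2])cc1.O=[C:4]=[O:6]`.

The pair shown is made of two reactions of a single class: from left to right as drawn, a loss of carbon dioxide from a dioxazolone to an isocyanate (the Lossen type) each time.

A single group separates the two structures: a pentafluorophenyl group in the pentafluorophenyl member stands in the place of a 4-methoxyphenyl group in the 4-methoxyphenyl member. The left-hand side of each reaction is one molecule, a five-membered ring of two carbons, two oxygens and one nitrogen, with an exocyclic oxygen on one ring carbon and the aryl group on the other. In that ring, C4 is bonded to O6 and O2, C8 to N5 and O2, and N5 to O6. The right-hand side is two molecules. Carbon dioxide holds C4, O6 and the exocyclic oxygen; the isocyanate holds the aryl group, N5, C8 and O2.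

Three bonds of the left-hand side are gone: C9-C8, N5-O6 and C4-O2. One bond is new: C9-N5. C8-O2 rises to a double bond, and O6-C4 rises to a double bond.

The changed group is bound through C9, which is attached to C8 on the left-hand side and to N5 on the right-hand side. C9 is thus itself an atom whose bonds change. In the pentafluorophenyl member, fluorines stand on all five remaining ring carbons of the group: two on the carbons next to C9, three further off. In the 4-methoxyphenyl member, the methoxy group stands on the ring carbon three ring bonds from C9.

Either member's reaction energy is a difference between the separate, relaxed molecules of the two sides: right-hand side less left-hand side; the reaction energies compared are electronic ones, from the single level B3LYP-D3(BJ)/def2-SVP; lower means more negative or less positive, and a lower member is named only where the two differ by more than 1.0 kcal/mol; the four numbers rest on the structures optimised in the gas phase. In the gas phase the reaction energy of the pentafluorophenyl member is -45.7 kcal/mol and that of the 4-methoxyphenyl member -38.9 kcal/mol; the pentafluorophenyl member's reaction energy is the lower of the two, by 6.8 kcal/mol. Taken in a conductor-like polarizable continuum model of toluene, the reaction energy is -44.6 kcal/mol in the pentafluorophenyl member's case and -38.3 kcal/mol in the 4-methoxyphenyl member's; the pentafluorophenyl member's reaction energy is the lower of the two, by 6.3 kcal/mol. The 4-methoxyphenyl member's reaction energy less the pentafluorophenyl member's equals the energy of an exchange on paper, in which the 4-methoxyphenyl member's reaction runs forwards and the pentafluorophenyl member's backwards. From the gas phase to the conductor-like model of toluene, +1.1 kcal/mol is the shift of the pentafluorophenyl member's reaction energy and +0.6 kcal/mol that of the 4-methoxyphenyl member's; the difference was +6.8 kcal/mol and becomes +6.3 kcal/mol: a change of 0.5 kcal/mol. From 190 reactions of this class 269 pairs were formed and counted: the median shift of a reaction energy is 0.6 kcal/mol in size, the median change of a difference 0.1 kcal/mol; eight in ten differences change by 0.3 kcal/mol or less; ranking is possible in the gas phase for 104 pairs: in the conductor-like model of toluene the ranking comes out the same in 100, opposite in none, too close to call in 4; that count includes this pair. For a pair of the class that was not counted, the difference in the gas phase is kept as the estimate in the conductor-like model of toluene, with 0.3 kcal/mol either way covering eight cases out of ten; in 100 of the 104 ranked pairs the lower member stays the same; the 0.1 kcal/mol of a difference compares with 0.6 kcal/mol for a reaction energy on its own: at least double; the accuracy of the continuum model is not what these counts test. This pair's own difference changes by 0.5 kcal/mol between the two settings, outside the rule's 0.3 kcal/mol; and the pentafluorophenyl member keeps the lower reaction energy from the gas phase to the conductor-like model of toluene.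

How often such an estimate holds was counted on some computed cases of the class; for further cases it may hold less often.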